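Trust nothing that is not drawn, so start with the drawing: `CC[C@H:7]([CH:8]=[CH2:4])[O:5][C:1](C(Cl)(Cl)Cl)=[NH:9]>>CC/[CH:7]=[CH:8]/[CH2:4][NH:9][C:1](C(Cl)(Cl)Cl)=[O:5]`. C7 carries an ethyl group and a hydrogen, and it is joined to O5 and to C8. C8 is double-bonded to C4, a methylene end. C1 bears the trichloromethyl group and is joined to O5 and to N9, and N9 carries a hydrogen. The step drawn here, read from left to right, is a [3,3]-sigmatropic rearrangement of an allylic imidate to an amide (the Overman type).

Which bonds must change? N9-C4 forms and O5-C7 breaks. C1-O5 rises to a double bond and N9-C1 drops to a single bond. C7-C8 rises to a double bond and C8-C4 drops to a single bond. The reacting atoms form a ring of six atoms at the transition state, a chair.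

From these structures the forecaster reasoned that the trichloromethyl group would pull electron density from C1. That pull should weaken O5-C7 and should leave N9 less nucleophilic. The forecaster concluded that the breaking of O5-C7 would run ahead of the making of N9-C4. It expected a single stage through one transition state, with no intermediate. An amide should be more stable than an imidate, and the step should therefore release much energy. The forecaster judged that this release and the leading cleavage of O5-C7 should place the transition state early. It also guessed a figure for the barrier above the reactant minimum.

Each of those claims can now be tested along the path. Energies are given in electronic energy at B3LYP-D3(BJ)/def2-SVP in the gas phase and a barrier is counted from the minimum at the reactant end of the path, unless something else is named. Charges are IAO charges and bond orders are Wiberg bond orders in the IAO basis.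

What do N9-C4 and O5-C7 measure on the way up? Once 27% of the stretch of the path in which the bonds change lies behind, the electronic energy at B3LYP-D3(BJ)/def2-SVP in the gas phase has come to 25.8 kcal/mol above the minimum at the reactant end of the path; N9-C4 measures 2.40 Å (bond order 0.14), O5-C7 measures 1.86 Å (0.51).

Where does the transition state lie? The transition state lies at 40% of the stretch of the path in which the bonds change. As to its position, the blind forecast that the transition state would be early does not hold: at the transition state the two forming and breaking bonds stand, on average, at 44% of their change in bond order; under 40% counts as early and over 60% as late, so it is central; the per cent of the stretch measures something else, the place on the way.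

How high is that saddle point? The calculation gives a 33.7 kcal/mol barrier above the minimum at the reactant end of the path, in electronic energy at ωB97M-V/def2-TZVP//B3LYP-D3(BJ)/def2-SVP in the gas phase. Beside it stands a 27.5 kcal/mol barrier above the minimum at the reactant end of the path, in electronic energy at B3LYP-D3(BJ)/def2-SVP in the gas phase. The blind forecast of 27.0 kcal/mol for the barrier in electronic energy above the minimum at the reactant end of the path at B3LYP-D3(BJ)/def2-SVP in the gas phase came out 0.5 kcal/mol too low, which counts as a hit.

Do O5-C7 and N9-C4 change together, or one after the other? The blind forecast that O5-C7 would change before N9-C4 along the path holds: along the path N9-C4 lags behind O5-C7. O5-C7 reaches half of its change at 33% of the stretch of the path in which the bonds change, and N9-C4 reaches half of its change at 57% of that stretch.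

And how many stages does the path take? The blind forecast that the path would run in one stage holds: along the path the bonds change in one stage.

What have N9-C4 and O5-C7 come to further on? Once 75% of the stretch of the path in which the bonds change lies behind, the electronic energy at B3LYP-D3(BJ)/def2-SVP in the gas phase has come to 15.2 kcal/mol above the minimum at the reactant end of the path; N9-C4 measures 1.79 Å (bond order 0.73), O5-C7 measures 2.31 Å (0.07).

The path goes on beyond the point at 75% of that stretch: the energy there is still 34.3 kcal/mol above the minimum at the product end of the path. The calculation gives a reaction energy of -19.1 kcal/mol between the minima at the two ends of the path, in electronic energy at B3LYP-D3(BJ)/def2-SVP in the gas phase.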